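A tert-butyl group and a methyl group sit side by side on the two alkene carbons of the ring, and each of those carbons has a methylene group as its other ring neighbour: `CC(C)(C)[C:6]1=[C:7](C)[CH2:1][N:8]=[N:3][CH2:5]1>>CC(C)(C)[C:6]([C:7](C)=[CH2:1])=[CH2:5].[N:3]#[N:8]`. The step drawn here, read from left to right, is a retro-Diels-Alder loss of dinitrogen from a 3,6-dihydropyridazine to a diene. The reactant is a six-membered ring of four carbons and two nitrogens. Starting from the tert-butyl carbon, C6, the ring runs through C5, N3, N8, C1 and C7, and closes back on C6 through the carbon-carbon double bond. C7 carries the methyl group. C5 and C1 are the two methylene carbons: each bears two hydrogens and is bonded to one nitrogen, C5 to N3 and C1 to N8. N3 and N8 carry no substituent; each is bonded to the other and to one methylene carbon. C5 therefore has the tert-butyl carbon as its neighbour, while C1 has the methyl-bearing carbon. The tert-butyl group is a quaternary carbon with three methyl groups, and none of its bonds change. The same goes for the methyl group on C7, and no hydrogen moves. In this step C5-N3 breaks and C1-N8 breaks, the two bonds that tie the nitrogen unit to the carbon framework. N8-N3, the double bond in the ring, becomes the triple bond of dinitrogen, which leaves as a molecule of its own. C5-C6 rises to a double bond, C7-C1 rises to a double bond, and C6-C7 drops to a single bond. The ring is gone, and the carbon product `[CH2:1]=[C:7](C)[C:6](=[CH2:5])C(C)(C)C` is an open-chain diene with C5 and C1 as its methylene ends, C6 still bearing the tert-butyl group and C7 the methyl group. Both barriers are electronic energies in the gas phase, counted from the reactant at its lowest located minimum, on geometries from B3LYP-D3(BJ)/def2-SVP. +1.1 kcal/mol: by so much this step's barrier moves from M06-2X/def2-TZVP, 14.4 kcal/mol, to ωB97M-V/def2-TZVP, 15.5 kcal/mol. For that change the class's median is +1.1 kcal/mol over 326 steps computed alike; eight of ten lie between +0.9 kcal/mol and +1.5 kcal/mol; this step lies inside that span. Add the class's median to a barrier at M06-2X/def2-TZVP: in eight of ten or more of these steps the sum lay within 0.4 kcal/mol of the barrier at ωB97M-V/def2-TZVP; on a next step of the class allow for as much. Tried on this step: 15.5 kcal/mol expected, 15.5 kcal/mol found at ωB97M-V/def2-TZVP: off by 0.0 kcal/mol, inside the allowance.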